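The acetyl member: `C[N+:2](=[CH2:7])[N-:6]C(=O)C(F)(F)F.CC(=O)[C:1](C)=[CH2:8]>>CC(=O)[C@:1]1(C)[N:6](C(=O)C(F)(F)F)[N:2](C)[CH2:7][CH2:8]1`

The methylsulfonyl member: `C[N+:2](=[CH2:7])[N-:6]C(=O)C(F)(F)F.CS(=O)(=O)[C:1](C)=[CH2:8]>>CS(=O)(=O)[C@@:1]1(C)[N:6](C(=O)C(F)(F)F)[N:2](C)[CH2:7][CH2:8]1`

The two reactions shown share their class: either one, taken from left to right as drawn, is a 1,3-dipolar cycloaddition of an azomethine imine to an alkene.

Same in both members: one reacting partner, the azomethine imine `C[N+:2](=[CH2:7])[N-:6]C(=O)C(F)(F)F`. Its chain runs C7, N2, N6. C7 is a methylene carbon double-bonded to N2, N2 carries a methyl group and a formal positive charge, and N6 carries a formal negative charge and the trifluoroacetyl group. The other left-hand molecule is an alkene each time: `CC(=O)[C:1](C)=[CH2:8]` in the acetyl member, `CS(=O)(=O)[C:1](C)=[CH2:8]` in the methylsulfonyl member. Its double bond joins the methylene carbon C8 to C1, and C1 also carries a methyl group.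

The right-hand side of each reaction is one neutral molecule, `CC(=O)[C@@:1]1(C)[CH2:8][CH2:7][N:2](C)[N:6]1C(=O)C(F)(F)F` for the acetyl member and `C[N:2]1[CH2:7][CH2:8][C@@:1](C)(S(C)(=O)=O)[N:6]1C(=O)C(F)(F)F` for the methylsulfonyl member, built on a five-membered ring of three carbons and two neighbouring nitrogens. Two bonds form, C7-C8 and N6-C1, and the ring reads C1, N6, N2, C7, C8. C7-N2 drops to a single bond, and so does C8-C1. The formal charges on N2 and N6 are gone.

The one group that is changed is the substituent on C1: the acetyl group, bound through its carbonyl carbon, in the acetyl member, and the methylsulfonyl group, bound through sulfur, in the methylsulfonyl member. On the left-hand side it sits directly on the alkene carbon C1. On the right-hand side it sits on the ring carbon C1, bonded to N6 and C8, so in both cases it stands on an atom whose bonds change.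

Either member's reaction energy is a difference between the separate, relaxed molecules of the two sides: right-hand side less left-hand side; neither the kind of energy nor the medium changes: each number is an electronic reaction energy in the gas phase; which member has the lower, that is the more negative, reaction energy is said only for differences above 1.0 kcal/mol; the four numbers rest on the structures optimised at B3LYP-D3(BJ)/def2-SVP.

The acetyl member has a reaction energy of -31.9 kcal/mol at B3LYP/def2-SVP, the methylsulfonyl member one of -38.0 kcal/mol; the difference comes to 6.1 kcal/mol, and the lower value belongs to the methylsulfonyl member.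

At B3LYP-D3(BJ)/def2-SVP the acetyl member shows a reaction energy of -43.1 kcal/mol, the methylsulfonyl member one of -50.8 kcal/mol, so that the methylsulfonyl member lies 7.7 kcal/mol lower.

The difference, the methylsulfonyl member's reaction energy less the acetyl member's, is what a formal exchange would cost or give: the methylsulfonyl member's reaction forwards together with the acetyl member's backwards.

The acetyl member's reaction energy shifts by -11.2 kcal/mol between B3LYP/def2-SVP and B3LYP-D3(BJ)/def2-SVP; the methylsulfonyl member's shifts by -12.8 kcal/mol; the difference between the two changes by 1.6 kcal/mol, from -6.1 kcal/mol to -7.7 kcal/mol.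

From 146 reactions of this class 113 pairs were formed and counted: the median sizes are 8.4 kcal/mol for the shift of a reaction energy and 0.6 kcal/mol for the change of a difference; in eight pairs out of ten the change stays at 1.3 kcal/mol or less; of 79 pairs with a lower member at B3LYP/def2-SVP, that member is still the lower at B3LYP-D3(BJ)/def2-SVP in 70, the other one in 1, and the call is too close in 8; this pair was itself counted.

For a pair of the class that was not counted, carry the difference at B3LYP/def2-SVP over unchanged; eight times out of ten the difference at B3LYP-D3(BJ)/def2-SVP lies within 1.3 kcal/mol of that; of the 79 ranked pairs the ranking survives in 70; the 0.6 kcal/mol of a difference compares with 8.4 kcal/mol for a reaction energy on its own: at least double; the accuracy of either level is not what these counts test.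

Held against that rule, this pair's difference changes by 1.6 kcal/mol, outside the rule's 1.3 kcal/mol; and the methylsulfonyl member keeps the lower reaction energy from B3LYP/def2-SVP to B3LYP-D3(BJ)/def2-SVP.

How often such an estimate holds was counted on some computed cases of the class; for further cases it may hold less often.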